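The diazo compound `C[CH:6]=[N+:9]=[N-:4]` carries a methyl group and a hydrogen on C6, the carbon bonded to the central nitrogen N9. N9 holds the formal positive charge, and the terminal nitrogen N4 holds the formal negative charge. In the alkyne `Brc1ccc(C[C:1]#[CH:2])cc1`, C2 is the terminal carbon with its hydrogen, and C1 bears a methylene group that joins it to a benzene ring with bromine in the para position. The step as drawn is `C[CH:6]=[N+:9]=[N-:4].Brc1ccc(C[C:1]#[CH:2])cc1>>C[C@@H:6]1[N:9]=[N:4][CH:2]=[C:1]1Cc1ccc(Br)cc1`. As drawn, from left to right, this step is a 1,3-dipolar cycloaddition of a diazo compound to an alkyne. Two bonds form, C6-C1 and N4-C2, and each joins the diazo compound to the alkyne. In the product, C6 with its methyl group and C1 with its methylene group are neighbours, and C2 with its hydrogen is bonded to N4. C6-N9 drops to a single bond. C1-C2, a triple bond in the alkyne, is a double bond in the product. At the saddle point the reacting atoms form a ring of five atoms. That saddle point and the minima on both sides were optimised at B3LYP-D3(BJ)/def2-SVP, and every other level below is a single point on those geometries. How high is the barrier at the level of the optimisation, and how large is the reaction energy? What does each single point give for these two quantities, and by how much does its barrier differ from the barrier at the level of the optimisation?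

The setting, unless another is named: electronic energy, B3LYP-D3(BJ)/def2-SVP, the gas phase, with a barrier measured from the separated molecules. The calculation assigns the step a 10.5 kcal/mol barrier at B3LYP-D3(BJ)/def2-SVP in the gas phase, in electronic energy, above the separated molecules. The overall change comes with a reaction energy of -57.0 kcal/mol at B3LYP-D3(BJ)/def2-SVP in the gas phase, in electronic energy, between the separate, relaxed molecules of the two sides.

One single point changes the basis set alone and yields an 8.8 kcal/mol barrier at B3LYP-D3(BJ)/6-31G(d)//B3LYP-D3(BJ)/def2-SVP in the gas phase, in electronic energy, above the separated molecules. For the whole step it yields a reaction energy of -61.2 kcal/mol at B3LYP-D3(BJ)/6-31G(d)//B3LYP-D3(BJ)/def2-SVP in the gas phase, in electronic energy, between the separate, relaxed molecules of the two sides. Going from B3LYP-D3(BJ)/def2-SVP to B3LYP-D3(BJ)/6-31G(d)//B3LYP-D3(BJ)/def2-SVP, in electronic energy in the gas phase, lowers the barrier, counted from the separated molecules, by 1.7 kcal/mol.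

What comes out for B3LYP/6-31G(d), with that same basis set? The answer is a 17.1 kcal/mol barrier at B3LYP/6-31G(d)//B3LYP-D3(BJ)/def2-SVP in the gas phase, in electronic energy, above the separated molecules. Beside it stands a reaction energy of -53.9 kcal/mol at B3LYP/6-31G(d)//B3LYP-D3(BJ)/def2-SVP in the gas phase, in electronic energy, between the separate, relaxed molecules of the two sides. Going from B3LYP-D3(BJ)/def2-SVP to B3LYP/6-31G(d)//B3LYP-D3(BJ)/def2-SVP, in electronic energy in the gas phase, raises the barrier, counted from the separated molecules, by 6.6 kcal/mol.

A different functional on that basis set comes next, and this single point delivers a 12.3 kcal/mol barrier at M06-2X/6-31G(d)//B3LYP-D3(BJ)/def2-SVP in the gas phase, in electronic energy, above the separated molecules. Its counterpart for the whole step is a reaction energy of -62.1 kcal/mol at M06-2X/6-31G(d)//B3LYP-D3(BJ)/def2-SVP in the gas phase, in electronic energy, between the separate, relaxed molecules of the two sides. Going from B3LYP-D3(BJ)/def2-SVP to M06-2X/6-31G(d)//B3LYP-D3(BJ)/def2-SVP, in electronic energy in the gas phase, raises the barrier, counted from the separated molecules, by 1.8 kcal/mol.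

Two single points remain, which share a functional and differ in basis set. For the first the calculation returns a 13.3 kcal/mol barrier at ωB97X-D/def2-SVP//B3LYP-D3(BJ)/def2-SVP in the gas phase, in electronic energy, above the separated molecules. The whole step then carries a reaction energy of -63.0 kcal/mol at ωB97X-D/def2-SVP//B3LYP-D3(BJ)/def2-SVP in the gas phase, in electronic energy, between the separate, relaxed molecules of the two sides. Going from B3LYP-D3(BJ)/def2-SVP to ωB97X-D/def2-SVP//B3LYP-D3(BJ)/def2-SVP, in electronic energy in the gas phase, raises the barrier, counted from the separated molecules, by 2.8 kcal/mol. For the second the computed result is a 15.7 kcal/mol barrier at ωB97X-D/def2-TZVP//B3LYP-D3(BJ)/def2-SVP in the gas phase, in electronic energy, above the separated molecules. With it goes a reaction energy of -58.4 kcal/mol at ωB97X-D/def2-TZVP//B3LYP-D3(BJ)/def2-SVP in the gas phase, in electronic energy, between the separate, relaxed molecules of the two sides. Going from B3LYP-D3(BJ)/def2-SVP to ωB97X-D/def2-TZVP//B3LYP-D3(BJ)/def2-SVP, in electronic energy in the gas phase, raises the barrier, counted from the separated molecules, by 5.2 kcal/mol.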